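In `COC[NH2+:3][BH3-:8].C/[N:2]=[CH:9]/C1CC1>>COC[NH:3][BH2:8].C[NH:2][CH2:9]C1CC1`, which bonds are made and broken, and what barrier does the step have? As drawn, from left to right, this step is a transfer of two hydrogens from an amine borane to an imine. Two bonds form, H3-N2 and H8-C9, and two break, H3-N3 and B8-H8. C9-N2 drops to a single bond. The amine borane `[BH3-:8][NH2+:3]COC` carries the two hydrogens on neighbouring atoms. H3 stands on N3, which also bears one further hydrogen and a methoxymethyl group. H8 stands on B8, which bears two further hydrogens. N3 and B8 are joined to each other, with a formal positive charge on N3 and a formal negative charge on B8. In the imine `C/[N:2]=[CH:9]/C1CC1`, N2 bears a methyl group and is doubly bonded to C9, which bears one hydrogen and a cyclopropyl group. H3 ends on N2 and H8 ends on C9, giving the amine `C[NH:2][CH2:9]C1CC1`, in which N2 now bears one hydrogen and C9 two. The boron compound `[BH2:8][NH:3]COC` is new as well: N3 now bears one hydrogen, B8 two, and both atoms are formally neutral. Both barriers count from the separated molecules, at B3LYP-D3(BJ)/def2-SVP in the gas phase, with geometries and harmonic frequencies of that level; in this class two molecules meet at the saddle point. Zero-point energy is what a molecule's vibrations keep at absolute zero; a barrier takes in its change from starting point to saddle point. -1.9 kcal/mol: that is the correction of this step, whose barrier is 7.5 kcal/mol in electronic energy and 5.6 kcal/mol with zero-point energy. 113 of this class's steps give a median correction of -1.4 kcal/mol; their middle four fifths span -1.9 kcal/mol to -0.8 kcal/mol; the step told here lies at the lower end of that range. A margin of 0.6 kcal/mol around the electronic barrier less 1.4 kcal/mol took in at least four in five of these steps: keep it for a further step. For this step the median correction gives 6.1 kcal/mol, the computed barrier 5.6 kcal/mol: a gap of 0.5 kcal/mol, inside the margin. With the geometries unchanged, a better level, ωB97M-V/def2-TZVP, gives this step an electronic barrier of 15.1 kcal/mol.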